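In `C/[CH:4]=[C:1](/N)[C:6](C)(N)[NH:9]C>>C[CH:4]1[C:1](N)([NH:9]C)[C:6]1(C)N`, C6-C4 and N9-C1 have to form and C6-N9 has to break, while C1-C4 drops to a single bond. The bonds that change in this step: a carbon-carbon bond forms, a carbon-nitrogen bond forms, a carbon-nitrogen bond breaks and a carbon-carbon double bond becomes a single bond; the members of its class, steps that start from one molecule, drawn from two public data sets and recomputed here, share this pattern. Of a structure only the changing bonds, and which of them have an atom in common, decide on membership; 10 non-hydrogen atoms is the largest member's size.

The reactant is an open chain, and its one multiple bond is the double bond between C4 and C1. C4 carries one hydrogen and a methyl group. C1, the other end of the double bond, carries an amino group and is joined to C6. C6 has no hydrogen: its substituents are a methyl group, an amino group and the nitrogen N9. N9 in turn has one hydrogen and one methyl group, and it is a second nitrogen on C6, which gives the reactant three nitrogen atoms in all, one on C1 and two on C6. At the saddle point the reacting atoms C1, C4, C6 and N9 form a ring of four atoms. New in the product is a cyclopropane ring made of three carbon atoms. In it C1 bears the amino group and N9, C6 bears a methyl and an amino group, and C4 bears a hydrogen and a methyl group.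

Barriers from the minimum at the reactant end of the path, in electronic energy, in the gas phase, on geometries optimised at B3LYP-D3(BJ)/def2-SVP. Between M06-2X/def2-TZVP and ωB97M-V/def2-TZVP this step's barrier moves by -1.9 kcal/mol: from 67.6 kcal/mol to 65.7 kcal/mol. Among the 182 steps of its class computed alike the median move is -1.1 kcal/mol; between -2.2 kcal/mol and -0.2 kcal/mol lie eight of ten: this step lies inside that span. What carries over to a next step computed alike is the barrier at M06-2X/def2-TZVP plus the class's median, with an allowance of 1.1 kcal/mol, as an estimate of the barrier at ωB97M-V/def2-TZVP: the sum lay that near in eight of ten or more of the steps counted. Left as it stands, this step's 67.6 kcal/mol at M06-2X/def2-TZVP lies 1.9 kcal/mol from its barrier at ωB97M-V/def2-TZVP; the class's median added gives a sum of 66.5 kcal/mol, 0.8 kcal/mol away: within the allowance. The 182 steps counted include this step.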